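Which groups sit on the reacting atoms of `C[C@:3]1(c2ncco2)[CH:7]=[CH:5][O:9]1>>C/[C:3](c1ncco1)=[CH:7]/[CH:5]=[O:9]`? C3 is a ring carbon with four neighbours: O9, C7, a methyl group and an oxazole ring, the last joined through the oxazole carbon that stands between that ring's nitrogen and oxygen. C7 and C5 each bear one hydrogen, and a double bond joins them. O9 bears no group of its own; it links C5 to C3.

As drawn, from left to right, this step is a four-electron ring opening of a 2H-oxete.

How large is the ring, and which bonds change as drawn? The ring has four atoms: C3, C7, C5 and O9. O9-C3 breaks, so the ring opens. C7-C3 rises to a double bond, C5-C7 drops to a single bond, and O9-C5 rises to a double bond.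

What does the product `C/[C:3](=[CH:7]/[CH:5]=[O:9])c1ncco1` hold that the reactant lacks? It is an open chain with an aldehyde at its end: O9 is now a carbonyl oxygen on C5, and C3 is now an alkene carbon that bears the methyl group and the oxazole ring.

B3LYP-D3(BJ)/def2-SVP for energies, geometries and harmonic frequencies alike, an ideal gas at 298.15 K and 1 atm; in this class one molecule passes through the saddle point, and barriers count from the reactant at its lowest located minimum. Three terms lead from the electronic barrier to the free energy of activation: zero-point energy, thermal enthalpy, and minus the temperature times the entropy, each as a change. In electronic energy the barrier is 19.6 kcal/mol, in free energy 17.9 kcal/mol: this step's correction comes to -1.7 kcal/mol. A lone molecule gives up neither its translation nor much of its rotation on the way up, so the entropy term stays small: -0.1 kcal/mol.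

-1.9 kcal/mol is the median correction over 251 of the class's steps, and -2.6 kcal/mol to -1.0 kcal/mol holds four in five of them; the step told here lies inside that range. Taking 1.9 kcal/mol off the electronic barrier of each of these steps gave the one in free energy to within 0.9 kcal/mol in at least four cases in five: the margin to keep. 19.6 kcal/mol less 1.9 kcal/mol leaves 17.7 kcal/mol; computed: 17.9 kcal/mol; the gap, 0.2 kcal/mol, lies inside the margin.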